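In `Fc1c(F)c(F)c([N:7]=[N+:5]=[N-:9])c(F)c1F.CO/[CH:4]=[CH:6]/C>>CO[C@H:4]1[N:9]=[N:5][N:7](c2c(F)c(F)c(F)c(F)c2F)[C@@H:6]1C` the azide chain runs N7, N5, N9, with a pentafluorophenyl ring on N7, and its five ring fluorines include two ortho to N7. The alkene carbon C4 bears the methoxy group, and C6 bears the methyl group. Two bonds form, N7-C6 and N9-C4, and they close a ring of five atoms. The 4-nitrophenyl member starts from `O=[N+]([O-])c1ccc([N:7]=[N+:5]=[N-:9])cc1`, with a nitro group para to N7. The one change is the group on N7, an atom that gains a bond, and the alkene partner is the same in both members.

The forecaster reasoned that the azide would accept electron density from the alkene. It reasoned that the barrier would depend on how far the aryl group would lower the acceptor level of the azide. The nitro group should pull that level down through a conjugated path of ring and azide. The pentafluorophenyl ring should withdraw strongly by induction, but its fluorines should push some density back. The two ortho fluorines should also twist the ring out of the azide plane and weaken conjugation. The forecaster concluded that the 4-nitrophenyl member would have the lower barrier and that the pentafluorophenyl member would have the higher one. It also guessed at the gap between the two barriers.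

Energies are given in electronic energy at ωB97M-V/def2-TZVP//B3LYP-D3(BJ)/def2-SVP in the gas phase and a barrier is counted from the separated molecules, unless something else is named. The blind forecast that the 4-nitrophenyl member would have the lower barrier does not hold: the barrier in electronic energy above the separated molecules at ωB97M-V/def2-TZVP//B3LYP-D3(BJ)/def2-SVP in the gas phase for the pentafluorophenyl member, 20.3 kcal/mol, is lower than that for the 4-nitrophenyl member, 21.7 kcal/mol. As for the size of the difference, the blind forecast of 1.5 kcal/mol for the gap by which the 4-nitrophenyl member would lie below the other, both barriers taken in electronic energy above the separated molecules at ωB97M-V/def2-TZVP//B3LYP-D3(BJ)/def2-SVP in the gas phase, came out 2.9 kcal/mol too large. Set side by side, the barrier in electronic energy above the separated molecules at ωB97M-V/def2-TZVP//B3LYP-D3(BJ)/def2-SVP in the gas phase of the pentafluorophenyl member lies 1.4 kcal/mol below that of the 4-nitrophenyl member.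

The group stands on N7. The bonds to ask about then are N7-C6 and N9-C4 at each transition state. The calculation finds that N7-C6 at the transition state of the pentafluorophenyl member, 2.16 Å, and N9-C4, 2.15 Å, are about the same. In the optimised structure of the other member, N7-C6 at the transition state of the 4-nitrophenyl member, 2.18 Å, and N9-C4, 2.17 Å, are about the same. Bond orders are Wiberg bond orders in the IAO basis, at B3LYP-D3(BJ)/def2-SVP. Across the pair, the two members are about the same in the N7-C6 distance, the N9-C4 distance, the share of its change in bond order that N7-C6 has made and the share of its change in bond order that N9-C4 has made, all at the transition state. On the position of the saddle point along the path, the transition state is early in both members. At the far end of the step, with the ring closed, the reaction energy in electronic energy between the separate, relaxed molecules of the two sides at ωB97M-V/def2-TZVP//B3LYP-D3(BJ)/def2-SVP in the gas phase for the 4-nitrophenyl member, -32.3 kcal/mol, and that for the pentafluorophenyl member, -31.5 kcal/mol, are about the same. The geometries supply one further pair of barriers: the barrier in electronic energy above the separated molecules at B3LYP-D3(BJ)/def2-SVP in the gas phase for the 4-nitrophenyl member, 14.4 kcal/mol, and that for the pentafluorophenyl member, 13.4 kcal/mol, are about the same.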